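`C[C@@:5](N)([O:1]O)[CH2:9][CH2:8]O`

To the forecaster, the first thought was that the four reacting atoms should close a small ring at the saddle point. The forecaster reasoned that such a ring would be an unfavourable arrangement for a neutral molecule, so that the barrier should be costly at the outset of the estimate. The forecaster argued that the substituents would soften this. The amino group on C5 was expected to feed electron density toward C5 while the bond to the peroxy oxygen stretched. The hydroxyl group on C8 was expected to steady positive charge on that carbon, so that the migrating oxygen should find C8 ready to accept it. The forecaster pictured a dipolar transition state with the oxygen bridging two cation-like carbons. The forecaster concluded that this arrangement would keep the barrier below that of a plain alkyl analogue, even though no solvent would be present to steady the charges. On geometry, the forecaster thought that both breaking bonds should be stretched but not severed. It reasoned that the amino group would weaken C5-O1, and it thought that C9-C8 would give way somewhat later, as the new bond to oxygen took hold. With the bonds pictured as partly made and partly unmade to equal degree, the forecaster judged that the transition state would be central.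

The structures themselves read as follows. The reactant is `C[C@@:5](N)([O:1]O)[CH2:9][CH2:8]O`. In it C5 carries a methyl group, an amino group, the hydroperoxy group through O1, and the methylene C9; C9 is bonded to C8, which carries a hydroxyl group. The products are `C[C:5](N)=[CH2:9]` and `O[O:1][CH2:8]O`. Between the two sides C8-O1 forms, C9-C8 breaks and C5-O1 breaks, while C5-C9 rises to a double bond. The atoms O1, C5, C9 and C8 make up the ring of four at the transition state.

The geometry comes next: the calculation gives lengths of 2.09 Å for C8-O1 and 2.37 Å for C9-C8 and 1.94 Å for C5-O1 at the transition state. For what these distances hold in bonding terms, by bond order is meant the Wiberg bond order in the IAO basis, by charge the IAO charge, at B3LYP-D3(BJ)/def2-SVP on the data set's geometries. The calculation gives a bond order of 0.36 for C8-O1 at the transition state and a bond order of 1.33 for C5-C9. For the two breaking bonds, the bond order of C9-C8 at the transition state, 0.40, and that of C5-O1, 0.36, are about the same. On how far each has changed: C8-O1 stands at 37% of its change in bond order at the transition state, C9-C8 stands at 60% of its change in bond order, and C5-O1 stands at 61% of its change in bond order. On the breaking pair: C5-O1 and C9-C8 are about equally far along at the transition state. On the forming bond set against one of them: C9-C8 is further along than C8-O1 at the transition state. Bond making thus lags bond breaking, whereas the forecaster had pictured the two as equally advanced. Across the three, on average the three forming and breaking bonds stand at 53% of their change in bond order at the transition state. The charges on the ring carbons that bear the amino and hydroxyl groups come out as a charge of 0.27 e on C5 and a charge of 0.04 e on C8. For the other two ring atoms the calculation gives a charge of -0.39 e on C9 and a charge of -0.36 e on O1.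

The question of height remains. For the energies, what follows is electronic energy at B3LYP-D3/TZVP in the gas phase wherever nothing else is named, with each barrier counted from the reactant as the data set optimised it on its own. The RGD1 data set reports no path followed from this saddle point at a DFT level; it assigned the saddle point to this reaction with a trained classifier; the energies, at B3LYP-D3/TZVP, are the set's own, and the bond orders and charges are ours, at B3LYP-D3(BJ)/def2-SVP on the set's geometries. The calculation gives a barrier in electronic energy at B3LYP-D3/TZVP in the gas phase (above the reactant as the data set optimised it on its own) that comes to 86.7 kcal/mol. The two sides differ by a 21.9 kcal/mol reaction energy in electronic energy at B3LYP-D3/TZVP in the gas phase (between the molecules of the two sides, each as the data set optimised it on its own). For the back reaction the calculation gives a reverse barrier in electronic energy at B3LYP-D3/TZVP in the gas phase (above the separate products, each as the data set optimised it on its own) that comes to 64.7 kcal/mol.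

The verdicts go item by item. On the barrier: the blind forecast of 45.0 kcal/mol for the barrier in electronic energy at B3LYP-D3/TZVP in the gas phase (above the reactant as the data set optimised it on its own) lies 41.7 kcal/mol under the calculated value. On the carbon-carbon bond that breaks: the blind forecast of 2.05 Å for C9-C8 at the transition state is 0.32 Å shorter than the calculated value. On the carbon-oxygen bond that breaks: the forecast of 2.15 Å for C5-O1 is 0.21 Å longer than the calculated value. On the position of the saddle point: the blind forecast that the transition state would be central holds: the saddle point is central.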